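Let us start with what stands on the board. One partner is `[H]/N=C(C)/[C:9](C)=[N:7]/[H]`: two imine groups joined carbon to carbon, each imine carbon bearing a methyl group. C9 is one of these carbons, so it carries a methyl group, the doubly bonded N7 and the neighbouring imine carbon. The other partner is `[NH2:4][CH:6]=[CH2:1]`: a vinyl group with an amino group on it. C1 is the methylene end, C6 the carbon next to it, and N4 the amino nitrogen that bears H4. The product is `[H]/N=C(\C)[C:9](C)([NH2:7])[CH2:1]/[CH:6]=[N:4]/[H]`.

Now the bonds. C9-C1 forms and N7-H4 forms, while N4-H4 breaks. C6-C1 drops to a single bond, N4-C6 rises to a double bond, and C9-N7 drops to a single bond. We count the reacting atoms around the loop: C1, C6, N4, H4, N7, C9, a ring of six atoms at the transition state.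

What would one say from the drawing alone? The forecaster reasoned that the six atoms close one cyclic array of moving electrons, so the path should run in one stage with no intermediate. The forecaster thought that the lone pair on N4 pushes density onto C1, and that C9 would be the electrophilic site. It reasoned that the carbon-carbon bond should therefore change before the hydrogen arrives on N7, with positive character on N4 expected to make H4 acidic. For the height, the forecaster argued that a polar nitrogen-bound hydrogen and a polarized partner should ease the climb, while the loss of conjugation in the vinyl amine would work against that. The forecaster judged that the transition state would be central in overall progress.

Before we walk the path we fix our conventions: the level is B3LYP-D3(BJ)/def2-SVP in the gas phase and the energies are given in electronic energy, unless something else is named; a barrier is counted from the complex of the two partners. In addition, bond orders are Wiberg bond orders in the IAO basis.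

We go to the top of the profile and look at where H4 stands between its two nitrogens and how close C1 has come to C9: at 38% of the stretch of the path in which the bonds change the electronic energy at B3LYP-D3(BJ)/def2-SVP in the gas phase is 31.2 kcal/mol above the complex of the two partners, with C9-C1 at 2.07 Å (bond order 0.48), N7-H4 at 1.39 Å (0.36), N4-H4 at 1.20 Å (0.55). Where is the saddle point on this stretch? The transition state lies at 38% of the stretch of the path in which the bonds change. On the position, the blind forecast that the transition state would be central does not hold: judged by how far the bond changes have come, the transition state is early.

The climb itself comes out as a barrier in electronic energy above the complex of the two partners at B3LYP-D3(BJ)/def2-SVP in the gas phase that comes to 31.2 kcal/mol. On the same geometries we also have a barrier in electronic energy above the complex of the two partners at ωB97M-V/def2-TZVP//B3LYP-D3(BJ)/def2-SVP in the gas phase that comes to 35.8 kcal/mol. For the height, then, the blind forecast of 23.0 kcal/mol for the barrier in electronic energy above the complex of the two partners at B3LYP-D3(BJ)/def2-SVP in the gas phase lies 8.2 kcal/mol under the calculated value.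

Do the three bonds to watch change one by one? For the carbon-carbon bond, C9-C1 reaches half of its change at 38% of the stretch of the path in which the bonds change. For the two bonds to hydrogen, N7-H4 reaches half of its change at 42% of that stretch, and N4-H4 reaches half of its change at 41% of that stretch. As to the sequence, the blind forecast that C9-C1 would change before N7-H4 along the path stays open: the calculation does not settle it.

The forecast that the path would run in one stage holds: the path has a single stage.

What remains is the product end, where we look at the new quaternary carbon C9 and the amino group on it: at 100% of the stretch of the path in which the bonds change the electronic energy at B3LYP-D3(BJ)/def2-SVP in the gas phase is 2.4 kcal/mol below the complex of the two partners, with C9-C1 at 1.58 Å (bond order 0.94), N7-H4 at 1.02 Å (0.88), N4-H4 at 2.09 Å (0.04).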